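`[CoH:4]<-1(<-[C-]#[O+])(<-[C-]#[O+])(<-[CH2:2]=[CH:3]1CNc1sc(C(c2cccnc2)=O)c(n1)N)<-[P:1](C)(C)C`

Both sides of this step carry the same tail, and it keeps all its bonds: a thiazole ring bearing an amino group and a pyridyl ketone, tied through a secondary amine and a methylene to C3 of the alkene. Here is the whole change on one line: `[CoH:4]<-1(<-[C-]#[O+])(<-[C-]#[O+])(<-[CH2:2]=[CH:3]1CNc1sc(C(c2cccnc2)=O)c(n1)N)<-[P:1](C)(C)C>>[Co:4](<-[P:1](C)(C)C)([C@H:3](CNc1sc(C(=O)c2cccnc2)c(n1)N)[CH3:2])(<-[C-]#[O+])<-[C-]#[O+]`. What happens here is a hydride shift from cobalt to the end carbon of a bound alkene. The ligands on Co4 at the start include trimethylphosphine and two carbon monoxide ligands, and H4 and the alkene complete the set. C2-H4 forms, and Co4-H4 and Co4-C2 pass into an agostic contact. In the drawing of the product, C3 sits on Co4 as an alkyl carbon, with a methyl group at C2, one hydrogen and the methylene of the tail around it. The source of both geometries and energies is OrbMol v2, a neural network potential; OrbMol v2 aims to copy ωB97M-V/def2-TZVPD, and a small network taught at that level on like steps corrected both geometries and energies. The starting geometry deserves a note of its own. At the start P1 stands opposite H4 on Co4, and at the end it stands beside H4. At the start the alkene lies across the line from Co4 to H4, so its turn is part of the climb.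

The forecaster saw the drawing, the kind of step, the method and a note on the starting form, but no number. The forecaster reasoned that the alkene could not take the hydrogen as it lay and had to turn about its hold on cobalt, giving up some of the electron density the metal lends it. It judged that the carbonyls compete for that same density, which left the alkene only moderately held and made the turn cheap. It expected the saddle point to combine this turning cost with a small intrinsic barrier for the hydrogen shift, since hydrogen moves easily on cobalt, and settled on a modest total. It also reasoned that the phosphine, a strong donor, enriched the hydride and helped it move. It expected a beta agostic contact from the new methyl group to recover part of the bonding lost in the unsaturated alkyl, and judged that the lost pi bond and the new carbon-hydrogen bond roughly balanced, for a step slightly downhill. It expected a compact three-centre saddle point as well, with Co4-H4 only a little stretched and the new bond to C2 still long.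

Now the calculation. The scale is gas-phase electronic energy, from the first minimum. The step costs a climb of 10.1 kcal/mol to the saddle point. The barrier comes from one starting conformer. Against the forecast, the guess for the barrier, 10.0 kcal/mol, came out 0.1 kcal/mol too low. Counted from the start, the final form is 1.5 kcal/mol higher, and the guess for the end minus the start, -1.0 kcal/mol, ended up 2.5 kcal/mol too low.

Next, the geometry. Where is H4 on its way to C2? C2-H4 is 1.64 Å in the transition state and 1.16 Å in the second minimum. For C2-H4 at the transition state the guess came to 1.70 Å, 0.06 Å too long. How much has H4 let go of the metal? Co4-H4 reads 1.49 Å in the transition structure, against 1.46 Å in the first minimum and 1.77 Å in the second minimum. For Co4-H4 at the saddle point the forecast came to 1.52 Å, 0.03 Å too long. What does the metal do with C2? Co4-C2 is 2.05 Å in the first minimum, 2.10 Å at the saddle and 2.21 Å in the second minimum. The drawing omits it, but at the end H4 and C2 are still held by Co4, an agostic contact. What becomes of the alkene itself? In the first minimum C3-C2 is 1.40 Å, at the transition state 1.40 Å, in the second minimum 1.50 Å, and Co4-C3 runs from 2.07 Å at the saddle to 1.95 Å in the second minimum. How is the three-centre unit shaped at the saddle point? The angle Co4-H4-C2 measures 84° in the transition state, and the angle C3-Co4-H4 measures 89° at the transition state. And the phosphine, on its way around cobalt? Co4-P1 passes from 2.23 Å through 2.19 Å in the transition structure to 2.20 Å.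

Last, the fine print for these notes. The complex was treated as a singlet at all three points. Forms with the ligands rearranged were not computed, and no other reactive group of the molecule was tested. The electronic energies include no zero-point energy, and a hydrogen moves in this step. The calculation did not choose which carbon ends on cobalt; the drawing set it.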